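`C/[CH:9]=[N+:8](/C)[O-:4].C[C:1]#[C:6]c1cccnc1`

Student: One saddle point, and I keep seeing different numbers for its barrier: what is the barrier of this step?

Tutor: Start with the bonds. C9-C6 and O4-C1 have to form in `C/[CH:9]=[N+:8](/C)[O-:4].C[C:1]#[C:6]c1cccnc1>>C[C@H:9]1[N:8](C)[O:4][C:1](C)=[C:6]1c1cccnc1`. No bond breaks outright as drawn. C9-N8 drops to a single bond, and C6-C1 is drawn triple on the left and double on the right. N8 carries a formal positive charge and O4 a formal negative charge on the left, and both are neutral on the right. The product holds a five-membered ring, with the methyl group on C1 and the pyridine ring on C6. The step drawn here, read from left to right, is a 1,3-dipolar cycloaddition of a nitrone to an alkyne.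

So what can we ask? How high is the saddle point above the two molecules? How does that height move with the kind of energy, with the level and with the surroundings?

We need a convention for a start: unless something else is named, an energy here is an electronic energy at ωB97M-V/def2-TZVP on geometries from B3LYP-D3(BJ)/def2-SVP in the gas phase and a barrier is counted from the separated molecules. On that footing the step has a 14.2 kcal/mol barrier at ωB97M-V/def2-TZVP//B3LYP-D3(BJ)/def2-SVP in the gas phase, in electronic energy, above the separated molecules.

Now walk through the kinds of energy. With zero-point energy included, the step shows a 15.5 kcal/mol barrier at ωB97M-V/def2-TZVP//B3LYP-D3(BJ)/def2-SVP in the gas phase, in electronic energy with zero-point energy, above the separated molecules. Enthalpy brings a 14.8 kcal/mol barrier at ωB97M-V/def2-TZVP//B3LYP-D3(BJ)/def2-SVP in the gas phase, in enthalpy, above the separated molecules. Free energy, treated harmonically, brings a 29.3 kcal/mol barrier at ωB97M-V/def2-TZVP//B3LYP-D3(BJ)/def2-SVP in the gas phase, in free energy (harmonic, 1 atm), above the separated molecules.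

The soft vibrations can be handled another way. The treatment of low modes after Grimme gives each vibration an entropy lying between that of a harmonic oscillator and that of a free rotor, nearer the rotor the softer the vibration, while zero-point energy and enthalpy stay harmonic. This treatment gives a 29.6 kcal/mol barrier at ωB97M-V/def2-TZVP//B3LYP-D3(BJ)/def2-SVP in the gas phase, in free energy (low modes after Grimme, 1 atm), above the separated molecules.

The standard state is the next choice. The harmonic treatment then comes to a 27.4 kcal/mol barrier at ωB97M-V/def2-TZVP//B3LYP-D3(BJ)/def2-SVP in the gas phase, in free energy (harmonic, 1 M), above the separated molecules. The low-mode treatment comes to a 27.7 kcal/mol barrier at ωB97M-V/def2-TZVP//B3LYP-D3(BJ)/def2-SVP in the gas phase, in free energy (low modes after Grimme, 1 M), above the separated molecules.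

Next, hold the geometries fixed and vary the level. One set of structures, the saddle point and the minima on both sides as optimised at B3LYP-D3(BJ)/def2-SVP, gives a barrier in electronic energy above the separated molecules in the gas phase of 9.5 kcal/mol at B3LYP-D3(BJ)/def2-SVP, 18.2 kcal/mol at B3LYP/6-31G(d), 8.8 kcal/mol at B3LYP-D3(BJ)/6-31G(d), 15.9 kcal/mol at M06-2X/def2-TZVP and 14.2 kcal/mol at ωB97M-V/def2-TZVP.

Now take these one at a time. To begin, with B3LYP-D3(BJ)/def2-SVP as the reference, B3LYP/6-31G(d)//B3LYP-D3(BJ)/def2-SVP gives a barrier, counted from the separated molecules, that is 8.7 kcal/mol higher, in electronic energy in the gas phase. Next, with B3LYP-D3(BJ)/def2-SVP as the reference, B3LYP-D3(BJ)/6-31G(d)//B3LYP-D3(BJ)/def2-SVP moves the barrier, counted from the separated molecules, by no more than 0.7 kcal/mol, in electronic energy in the gas phase: the two values count as about the same. Third, with B3LYP-D3(BJ)/def2-SVP as the reference, M06-2X/def2-TZVP//B3LYP-D3(BJ)/def2-SVP gives a barrier, counted from the separated molecules, that is 6.4 kcal/mol higher, in electronic energy in the gas phase.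

What about surrounding the molecules with a continuum? Here there are four cases to go through. In the first case, at B3LYP-D3(BJ)/def2-SVP, in electronic energy, a conductor-like polarizable continuum model of toluene in place of the gas phase raises the barrier, counted from the separated molecules, by 2.3 kcal/mol. In the second, at B3LYP-D3(BJ)/def2-SVP, in electronic energy, the SMD (solvation model based on density) continuum model of toluene in place of the gas phase raises the barrier, counted from the separated molecules, by 3.2 kcal/mol. In the third, at B3LYP-D3(BJ)/def2-SVP, in electronic energy, a conductor-like polarizable continuum model of acetonitrile in place of the gas phase raises the barrier, counted from the separated molecules, by 4.2 kcal/mol. In the fourth, at B3LYP-D3(BJ)/def2-SVP, in electronic energy, the SMD (solvation model based on density) continuum model of acetonitrile in place of the gas phase raises the barrier, counted from the separated molecules, by 4.3 kcal/mol.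

Where does the step lead? The path has a -37.9 kcal/mol reaction energy at B3LYP-D3(BJ)/def2-SVP in the gas phase, in electronic energy, between the minima at the two ends of the path. The step ends with a -40.9 kcal/mol reaction energy at ωB97M-V/def2-TZVP//B3LYP-D3(BJ)/def2-SVP in the gas phase, in electronic energy, between the minima at the two ends of the path.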